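`FC(F)(F)[C:9]([CH:3]=[C:6]=[O:10])=[O:1].Fc1ccc([CH:8]=[O:2])cc1`

What happens to the barrier of this ring closure when the chloro group on C9 is replaced by a trifluoromethyl group?

Let us start with the drawing. The trifluoromethyl member is `FC(F)(F)[C:9]([CH:3]=[C:6]=[O:10])=[O:1].Fc1ccc([CH:8]=[O:2])cc1>>Fc1ccc([C@H:8]2[O:1][C:9](C(F)(F)F)=[CH:3][C:6](=[O:10])[O:2]2)cc1`, and the chloro member differs only in the partner `Cl[C:9]([CH:3]=[C:6]=[O:10])=[O:1]`. The same aldehyde, `[O:2]=[CH:8]c1ccc(F)cc1`, serves in both. The drawn product is a six-membered ring. Two bonds form, O1-C8 and C6-O2, and in the drawing C9-C3 rises to a double bond while O1-C9, C3-C6 and O2-C8 drop to single bonds. The varied group sits on C9. No bond to C9 forms or breaks, yet C9 is bonded directly to O1, the oxygen that takes up the new bond to C8. C6 stands two bonds away from C9, through C3.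

A forecaster who saw only these structures would ask how strongly each group pulls on that chain. The forecaster reasoned that a chloro group would withdraw inductively and would give some density back through its lone pairs. It reasoned that a trifluoromethyl group would withdraw with nothing given back and would make C6 more electrophilic. The forecaster concluded that the trifluoromethyl member would have the lower barrier, and it guessed a figure for the gap.

Energies come next: barriers are counted from the separated molecules; unless something else is named they are given in electronic energy, in the gas phase, at ωB97M-V/def2-TZVP//B3LYP-D3(BJ)/def2-SVP. The blind forecast that the trifluoromethyl member would have the lower barrier holds: the barrier in electronic energy above the separated molecules at ωB97M-V/def2-TZVP//B3LYP-D3(BJ)/def2-SVP in the gas phase for the chloro member, 3.8 kcal/mol, is higher than that for the trifluoromethyl member, 1.6 kcal/mol. On the size of the gap, the blind forecast of 1.5 kcal/mol for the gap by which the trifluoromethyl member would lie below the other, both barriers taken in electronic energy above the separated molecules at ωB97M-V/def2-TZVP//B3LYP-D3(BJ)/def2-SVP in the gas phase, came out 0.7 kcal/mol too small, which counts as a hit. In the calculation, the barrier in electronic energy above the separated molecules at ωB97M-V/def2-TZVP//B3LYP-D3(BJ)/def2-SVP in the gas phase of the chloro member lies 2.2 kcal/mol above that of the trifluoromethyl member.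

Now we look inside each transition state. By bond order is meant the Wiberg bond order in the IAO basis, at B3LYP-D3(BJ)/def2-SVP. The bond to ask about at this point is O1-C8, at the oxygen beside the changed group. The share of its change in bond order that O1-C8 has made at the transition state of the trifluoromethyl member, 8%, is smaller than that at the transition state of the chloro member, 14%. Then comes the other forming bond, C6-O2. The share of its change in bond order that C6-O2 has made at the transition state of the chloro member, 48%, is larger than that at the transition state of the trifluoromethyl member, 26%. Member by member, at the transition state of the trifluoromethyl member, O1-C8 is less advanced than C6-O2, and C6-O2 is further along than O1-C8 at the transition state of the chloro member. The transition state is early in both members. On how evenly the bonds change, the synchronicity at the transition state of the trifluoromethyl member, 0.45, and that at the transition state of the chloro member, 0.44, are about the same. Where the step ends, the reaction energy in electronic energy between the separate, relaxed molecules of the two sides at ωB97M-V/def2-TZVP//B3LYP-D3(BJ)/def2-SVP in the gas phase for the trifluoromethyl member, -26.4 kcal/mol, is lower than that for the chloro member, -17.3 kcal/mol. For the two forming bonds taken as a pair, the mean share of their change in bond order that the two forming bonds have made at the transition state of the chloro member, 31%, is larger than that at the transition state of the trifluoromethyl member, 17%.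

How does the mean share of bond change at the transition state go with the barrier?

In this pair the lower barrier in electronic energy above the separated molecules at ωB97M-V/def2-TZVP//B3LYP-D3(BJ)/def2-SVP in the gas phase goes with the smaller mean share of their change in bond order that the two forming bonds have made at the transition state.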